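`O=Cc1ccc(/[N:4]=[CH:2]/[O:5][c:8]2ccccc2)cc1`

How high is the barrier for moving the phenyl ring from oxygen to nitrogen in this molecule, and how much does that number depend on the level of theory?

Let us start with the drawing. C2 carries one hydrogen, is double-bonded to N4 and single-bonded to O5. N4 also bears a benzene ring with a formyl group para to the nitrogen, and that group keeps its bonds on both sides of the arrow. O5 bears an unsubstituted phenyl ring through C8. The reaction as drawn is `O=Cc1ccc(/[N:4]=[CH:2]/[O:5][c:8]2ccccc2)cc1>>O=Cc1ccc([N:4]([CH:2]=[O:5])[c:8]2ccccc2)cc1`. As drawn, from left to right, this step is a Chapman rearrangement. Reading across the arrow, the C8-N4 bond forms and the C8-O5 bond breaks in the same step. O5-C2 rises to a double bond and C2-N4 drops to a single bond. The product therefore has three groups on N4: the two rings and the new formyl carbon C2.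

The saddle point between these structures and the minima on both sides were optimised at B3LYP-D3(BJ)/def2-SVP in gas phase, and every other level here is a single point on those same geometries. Two questions are open. How high is the barrier at the geometry's own level? How far from that value does each single point come out?

Unless something else is named, an energy here is an electronic energy at B3LYP-D3(BJ)/def2-SVP in the gas phase, and a barrier is counted from the reactant at its lowest located minimum. For this shift of the phenyl ring, the calculation gives a 44.8 kcal/mol barrier in electronic energy above the reactant at its lowest located minimum at B3LYP-D3(BJ)/def2-SVP in the gas phase. Now the single points, level by level. The first comes to a 45.7 kcal/mol barrier in electronic energy above the reactant at its lowest located minimum at B3LYP/6-31G(d)//B3LYP-D3(BJ)/def2-SVP in the gas phase. The second stands at a 46.5 kcal/mol barrier in electronic energy above the reactant at its lowest located minimum at B3LYP/def2-SVP//B3LYP-D3(BJ)/def2-SVP in the gas phase. For the third, the same saddle point carries a 45.1 kcal/mol barrier in electronic energy above the reactant at its lowest located minimum at PBE0-D3(BJ)/def2-SVP//B3LYP-D3(BJ)/def2-SVP in the gas phase. The fourth has a 43.5 kcal/mol barrier in electronic energy above the reactant at its lowest located minimum at PBE0-D3(BJ)/def2-TZVP//B3LYP-D3(BJ)/def2-SVP in the gas phase. The fifth and final one comes to a 48.3 kcal/mol barrier in electronic energy above the reactant at its lowest located minimum at M06-2X/6-311+G(d,p)//B3LYP-D3(BJ)/def2-SVP in the gas phase.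

Now the two ends of the path. Between the drawn molecules, the geometry's own level has a -17.5 kcal/mol reaction energy in electronic energy between the separate, relaxed molecules of the two sides at B3LYP-D3(BJ)/def2-SVP in the gas phase. In the same order, the single points begin with a -13.5 kcal/mol reaction energy in electronic energy between the separate, relaxed molecules of the two sides at B3LYP/6-31G(d)//B3LYP-D3(BJ)/def2-SVP in the gas phase and a -14.2 kcal/mol reaction energy in electronic energy between the separate, relaxed molecules of the two sides at B3LYP/def2-SVP//B3LYP-D3(BJ)/def2-SVP in the gas phase. Next stand a -18.4 kcal/mol reaction energy in electronic energy between the separate, relaxed molecules of the two sides at PBE0-D3(BJ)/def2-SVP//B3LYP-D3(BJ)/def2-SVP in the gas phase and a -17.5 kcal/mol reaction energy in electronic energy between the separate, relaxed molecules of the two sides at PBE0-D3(BJ)/def2-TZVP//B3LYP-D3(BJ)/def2-SVP in the gas phase. The final entry is a -17.2 kcal/mol reaction energy in electronic energy between the separate, relaxed molecules of the two sides at M06-2X/6-311+G(d,p)//B3LYP-D3(BJ)/def2-SVP in the gas phase.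

Back to the barrier, and to the second question, taking the levels in the same order. To begin with, set against B3LYP-D3(BJ)/def2-SVP, B3LYP/6-31G(d)//B3LYP-D3(BJ)/def2-SVP moves the barrier, counted from the reactant at its lowest located minimum, by 0.9 kcal/mol, which counts as about the same, both in electronic energy in the gas phase. As for the dispersion term, at B3LYP-D3(BJ)/def2-SVP, in electronic energy, the D3(BJ) dispersion term lowers the barrier, counted from the reactant at its lowest located minimum, by 1.7 kcal/mol. Then, set against B3LYP-D3(BJ)/def2-SVP, PBE0-D3(BJ)/def2-SVP//B3LYP-D3(BJ)/def2-SVP moves the barrier, counted from the reactant at its lowest located minimum, by 0.3 kcal/mol, which counts as about the same, both in electronic energy in the gas phase. Next in the order, set against B3LYP-D3(BJ)/def2-SVP, PBE0-D3(BJ)/def2-TZVP//B3LYP-D3(BJ)/def2-SVP lowers the barrier, counted from the reactant at its lowest located minimum, by 1.3 kcal/mol, both in electronic energy in the gas phase. Finally, set against B3LYP-D3(BJ)/def2-SVP, M06-2X/6-311+G(d,p)//B3LYP-D3(BJ)/def2-SVP raises the barrier, counted from the reactant at its lowest located minimum, by 3.5 kcal/mol, both in electronic energy in the gas phase.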